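Which bonds have to be made and which broken when you read `O=[N+]([O-])c1cccc([C:8]2=[CH:2][C:1](=O)[CH2:7]2)c1>>O=[N+]([O-])c1cccc([C:8]([CH:2]=[C:1]=O)=[CH2:7])c1` from left to right? The step drawn here, read from left to right, is an electrocyclic ring opening of a cyclobutenone to a vinylketene. Now answer with the labels. One bond breaks, C1-C7, the link between the carbonyl carbon and the methylene carbon. Does any new bond join two atoms that were apart in the reactant? None does. What do you have on the left? A ring of four atoms: C1 carries the carbonyl oxygen, C2 carries one hydrogen and a double bond to C8, C8 carries the aryl group, and C7 carries two hydrogens. That aryl group is a phenyl ring with a nitro group meta to the ring carbon attached to C8. And on the right? You have an open chain. C2-C8 drops to a single bond, while C1-C2 and C8-C7 each rise to a double bond. Where does that leave C1? It stands between C2 and the oxygen, with a double bond on each side and no hydrogen. C7 is now a methylene end, and C8 is bonded to C2, C7 and the aryl group. The geometries come from B3LYP-D3(BJ)/def2-SVP and stay the same at both levels; by reaction energy is meant the difference between the reactant and the product, each at its lowest located minimum; the comparison is of electronic energies in the gas phase. At B3LYP-D3(BJ)/def2-SVP this step's reaction energy is -0.5 kcal/mol; at ωB97M-V/def2-TZVP it is 0.4 kcal/mol, a shift of +0.9 kcal/mol; the reaction energy's sign turns between the two levels. Within the class, over 919 counted steps, the median shift is +2.6 kcal/mol, with eight of ten between +1.2 kcal/mol and +4.1 kcal/mol; among those counted, this step lies under that span. Given a further step of the class, the reaction energy at ωB97M-V/def2-TZVP is estimated as the one at B3LYP-D3(BJ)/def2-SVP plus 2.6 kcal/mol, usually to within 1.5 kcal/mol, as far as that span reaches from the median; the margin tells how well the one level can stand in for the other in this class, not how accurate either is. This step by the rule: -0.5 kcal/mol plus 2.6 kcal/mol comes to 2.1 kcal/mol; the calculation at ωB97M-V/def2-TZVP has 0.4 kcal/mol; the two values lie 1.7 kcal/mol apart, outside the margin.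

How often such an estimate holds was counted on some computed cases of the class; for further cases it may hold less often.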